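`C/[N+:8]([O-:3])=[CH:5]/c1ccc(F)cc1.FC(F)(F)[C:7]#[C:6]C(F)(F)F`

Let us look first at what sits on the reacting atoms. C5 carries one hydrogen and a para-fluorophenyl ring, and it is double-bonded to N8. N8 carries a methyl group and O3, with a formal positive charge on N8 and a formal negative charge on O3. On the other partner, C6 and C7 are triply bonded, and each carries one trifluoromethyl group. We write the step as drawn: `C/[N+:8]([O-:3])=[CH:5]/c1ccc(F)cc1.FC(F)(F)[C:7]#[C:6]C(F)(F)F>>C[N:8]1[O:3][C:6](C(F)(F)F)=[C:7](C(F)(F)F)[C@@H:5]1c1ccc(F)cc1`

As drawn, from left to right, this step is a 1,3-dipolar cycloaddition of a nitrone to an alkyne.

Two bonds form, C5-C7 and O3-C6. C5-N8 drops to a single bond, and C6-C7 drops to a double bond. The product has a five-membered ring that holds one nitrogen and one oxygen.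

How high should the barrier be? The forecaster reasoned that the alkyne would offer a low empty orbital to the nitrone. It concluded that the orbital gap should be favourable. Against this, the forecaster argued that bending the linear alkyne should be costly. The two trifluoromethyl groups were also expected to work against the approach. The para-fluorophenyl ring was expected to twist out of conjugation at C5. For the reaction energy, the forecaster reasoned that two pi bonds would become sigma bonds, so the step should lie strongly on the negative side.

Before we write any energy on the board, we fix our convention: unless something else is named, an energy here is an electronic energy at ωB97M-V/def2-TZVP on geometries from B3LYP-D3(BJ)/def2-SVP in the gas phase and a barrier is counted from the separated molecules. The calculation places the saddle point at a 3.6 kcal/mol barrier at ωB97M-V/def2-TZVP//B3LYP-D3(BJ)/def2-SVP in the gas phase, in electronic energy, above the separated molecules. On that barrier, the blind forecast of 13.0 kcal/mol for the barrier in electronic energy above the separated molecules at ωB97M-V/def2-TZVP//B3LYP-D3(BJ)/def2-SVP in the gas phase turned out 9.4 kcal/mol too high.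

Now we go through the kinds of energy, one at a time. With zero-point energy we reach a 4.2 kcal/mol barrier at ωB97M-V/def2-TZVP//B3LYP-D3(BJ)/def2-SVP in the gas phase, in electronic energy with zero-point energy, above the separated molecules. The enthalpy of activation is the heat content of the saddle point minus that of the reactants at a given temperature, with vibrational energy included. Here we write a 4.0 kcal/mol barrier at ωB97M-V/def2-TZVP//B3LYP-D3(BJ)/def2-SVP in the gas phase, in enthalpy, above the separated molecules. Moving to free energy, we arrive at a 17.3 kcal/mol barrier at ωB97M-V/def2-TZVP//B3LYP-D3(BJ)/def2-SVP in the gas phase, in free energy (harmonic, 1 atm), above the separated molecules. Treating the low modes after Grimme brings us to an 18.3 kcal/mol barrier at ωB97M-V/def2-TZVP//B3LYP-D3(BJ)/def2-SVP in the gas phase, in free energy (low modes after Grimme, 1 atm), above the separated molecules. Changing the standard state, we have a 15.4 kcal/mol barrier at ωB97M-V/def2-TZVP//B3LYP-D3(BJ)/def2-SVP in the gas phase, in free energy (harmonic, 1 M), above the separated molecules. With both changes in place, we write a 16.4 kcal/mol barrier at ωB97M-V/def2-TZVP//B3LYP-D3(BJ)/def2-SVP in the gas phase, in free energy (low modes after Grimme, 1 M), above the separated molecules.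

Where else can the count start? The two partners also form a complex, and from there we read an 11.8 kcal/mol barrier at ωB97M-V/def2-TZVP//B3LYP-D3(BJ)/def2-SVP in the gas phase, in electronic energy, above the complex of the two partners. From the same complex, the enthalpy column shows a 10.9 kcal/mol barrier at ωB97M-V/def2-TZVP//B3LYP-D3(BJ)/def2-SVP in the gas phase, in enthalpy, above the complex of the two partners. The last free-energy entry for this zero is a 12.5 kcal/mol barrier at ωB97M-V/def2-TZVP//B3LYP-D3(BJ)/def2-SVP in the gas phase, in free energy (low modes after Grimme, 1 M), above the complex of the two partners.

How far apart do the two zeros lie? Counted from the complex of the two partners the barrier in electronic energy at B3LYP-D3(BJ)/def2-SVP in the gas phase is 11.5 kcal/mol higher than counted from the separated molecules. The depth of the complex is no sharp number here: in a double-zeta basis close partners borrow each other's basis functions, and that lowers both the complex and the transition state by a few kcal/mol against the separated molecules.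

Now, where does the step lead? The step has a -54.7 kcal/mol reaction energy at ωB97M-V/def2-TZVP//B3LYP-D3(BJ)/def2-SVP in the gas phase, in electronic energy, between the separate, relaxed molecules of the two sides. The blind forecast of -52.0 kcal/mol for the reaction energy in electronic energy between the separate, relaxed molecules of the two sides at ωB97M-V/def2-TZVP//B3LYP-D3(BJ)/def2-SVP in the gas phase turned out 2.7 kcal/mol too high. The path has a -46.8 kcal/mol reaction energy at ωB97M-V/def2-TZVP//B3LYP-D3(BJ)/def2-SVP in the gas phase, in electronic energy, between the minima at the two ends of the path. We also note a -40.6 kcal/mol reaction energy at B3LYP-D3(BJ)/def2-SVP in the gas phase, in electronic energy, between the minima at the two ends of the path.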